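As drawn, `C=C1[CH-:7][C:4](=[CH2:8])[N+:6]1(C)C` is a four-membered ring in which the ammonium nitrogen N6 carries two methyl groups and is bonded to two ring carbons, each bearing an exocyclic methylene group. One of these carbons is C4, whose methylene carbon is C8. The remaining ring atom, C7, carries the formal negative charge and sits between the two methylene-bearing carbons. In the product `C=C([CH:7]=[C:4]=[CH2:8])[N:6](C)C` the formal charges are gone and the ring is open. N6-C4 breaks. C7-C4 rises to a double bond, so that C7, C4 and C8 make up an allene unit, attached to the carbon that keeps both its methylene group and the dimethylamino nitrogen. At the saddle point the reacting atoms form a ring of four atoms.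

The whole step is thus one bond cleavage between a cationic nitrogen and a carbon next to a carbanion centre. How high is the barrier to this opening, and how does the number move when the same stationary points are evaluated at other levels? A convention is needed at this stage: barriers are counted from the minimum at the reactant end of the path; unless something else is named they are given in electronic energy, in the gas phase, at B3LYP-D3(BJ)/def2-SVP.

The saddle point and both minima were optimised at B3LYP-D3(BJ)/def2-SVP, and the opening has a barrier of 10.0 kcal/mol in electronic energy above the minimum at the reactant end of the path at B3LYP-D3(BJ)/def2-SVP in the gas phase. Between the two minima lies a -24.9 kcal/mol reaction energy in electronic energy between the minima at the two ends of the path at B3LYP-D3(BJ)/def2-SVP in the gas phase.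

The closest relative by name comes next, evaluated as single points. The cleavage then has a barrier of 9.7 kcal/mol in electronic energy above the minimum at the reactant end of the path at B3LYP/def2-SVP//B3LYP-D3(BJ)/def2-SVP in the gas phase. In terms of the difference, set against B3LYP-D3(BJ)/def2-SVP, B3LYP/def2-SVP//B3LYP-D3(BJ)/def2-SVP moves the barrier, counted from the minimum at the reactant end of the path, by 0.3 kcal/mol, which counts as about the same, both in electronic energy in the gas phase. The ring opening is accompanied by a -26.8 kcal/mol reaction energy in electronic energy between the minima at the two ends of the path at B3LYP/def2-SVP//B3LYP-D3(BJ)/def2-SVP in the gas phase.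

Two further levels remain. The calculation finds a barrier of 13.6 kcal/mol in electronic energy above the minimum at the reactant end of the path at M06-2X/def2-TZVP//B3LYP-D3(BJ)/def2-SVP in the gas phase. For this case, set against B3LYP-D3(BJ)/def2-SVP, M06-2X/def2-TZVP//B3LYP-D3(BJ)/def2-SVP raises the barrier, counted from the minimum at the reactant end of the path, by 3.6 kcal/mol, both in electronic energy in the gas phase. The corresponding energy change is a -23.3 kcal/mol reaction energy in electronic energy between the minima at the two ends of the path at M06-2X/def2-TZVP//B3LYP-D3(BJ)/def2-SVP in the gas phase.

The remaining single points yield a barrier of 12.3 kcal/mol in electronic energy above the minimum at the reactant end of the path at ωB97M-V/def2-TZVP//B3LYP-D3(BJ)/def2-SVP in the gas phase, alongside a -23.9 kcal/mol reaction energy in electronic energy between the minima at the two ends of the path at ωB97M-V/def2-TZVP//B3LYP-D3(BJ)/def2-SVP in the gas phase. For the barrier, set against B3LYP-D3(BJ)/def2-SVP, ωB97M-V/def2-TZVP//B3LYP-D3(BJ)/def2-SVP raises the barrier, counted from the minimum at the reactant end of the path, by 2.3 kcal/mol, both in electronic energy in the gas phase.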